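`F[C:9]1=[CH:6][CH2:7][N:1]=[N:8][C@H:2]1c1ccccc1`

Let us look at the ring on the board before anything moves. It has six atoms: C9, C6, C7, N1, N8 and C2. Fluorine stands on C9, the phenyl group stands on C2, the neighbour of C9, and C7 is a methylene group bonded to N1. N1 and N8 are joined by a double bond, with C7 on one side and C2 on the other. We write the whole change out: `F[C:9]1=[CH:6][CH2:7][N:1]=[N:8][C@H:2]1c1ccccc1>>F/[C:9]([CH:6]=[CH2:7])=[CH:2]/c1ccccc1.[N:1]#[N:8]`. As drawn, from left to right, this step is a retro-Diels-Alder loss of dinitrogen from a 3,6-dihydropyridazine to a diene.

Now we read the bonds off the two sides. C7-N1 and C2-N8 break. C7-C6 rises to a double bond, and so does C9-C2, while C6-C9 drops to a single bond. N8-N1 becomes the triple bond of dinitrogen.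

How high is the saddle point between these two ends? And what happens to that one height when we change the kind of energy we quote, or the method we quote it with?

What follows is electronic energy at ωB97M-V/def2-TZVP on geometries from B3LYP-D3(BJ)/def2-SVP in the gas phase wherever nothing else is named, with each barrier counted from the reactant at its lowest located minimum. For our ring, the calculation finds a barrier in electronic energy above the reactant at its lowest located minimum at ωB97M-V/def2-TZVP//B3LYP-D3(BJ)/def2-SVP in the gas phase that comes to 12.9 kcal/mol.

Zero-point energy is the next thing we add. On the board we now write a barrier in electronic energy with zero-point energy above the reactant at its lowest located minimum at ωB97M-V/def2-TZVP//B3LYP-D3(BJ)/def2-SVP in the gas phase that comes to 11.1 kcal/mol. We go one kind of energy further. The same saddle point now carries a barrier in enthalpy above the reactant at its lowest located minimum at ωB97M-V/def2-TZVP//B3LYP-D3(BJ)/def2-SVP in the gas phase that comes to 11.1 kcal/mol. Then we move on to free energy, with every vibration kept harmonic. Our step has a barrier in free energy (harmonic, 1 atm) above the reactant at its lowest located minimum at ωB97M-V/def2-TZVP//B3LYP-D3(BJ)/def2-SVP in the gas phase that comes to 11.4 kcal/mol.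

Low modes after Grimme place each vibration's entropy between that of a harmonic oscillator and that of a free rotor, the softer the vibration the closer to the rotor, while zero-point energy and enthalpy stay harmonic. With that treatment we write a barrier in free energy (low modes after Grimme, 1 atm) above the reactant at its lowest located minimum at ωB97M-V/def2-TZVP//B3LYP-D3(BJ)/def2-SVP in the gas phase that comes to 11.1 kcal/mol.

The standard state is the last change of this kind. The step then carries a barrier in free energy (harmonic, 1 M) above the reactant at its lowest located minimum at ωB97M-V/def2-TZVP//B3LYP-D3(BJ)/def2-SVP in the gas phase that comes to 11.4 kcal/mol. Next to it we put a barrier in free energy (low modes after Grimme, 1 M) above the reactant at its lowest located minimum at ωB97M-V/def2-TZVP//B3LYP-D3(BJ)/def2-SVP in the gas phase that comes to 11.1 kcal/mol.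

Now we keep the geometries and change the method. The barrier in electronic energy above the reactant at its lowest located minimum in the gas phase, always with the saddle point and the minima on both sides as optimised at B3LYP-D3(BJ)/def2-SVP, comes to 8.2 kcal/mol at B3LYP-D3(BJ)/def2-SVP, 7.4 kcal/mol at B3LYP-D3(BJ)/6-31G(d), 12.1 kcal/mol at PBE0-D3(BJ)/def2-SVP, 11.1 kcal/mol at PBE0-D3(BJ)/def2-TZVP and 12.9 kcal/mol at ωB97M-V/def2-TZVP. We can also take the shifts one at a time. Going from B3LYP-D3(BJ)/def2-SVP to B3LYP-D3(BJ)/6-31G(d)//B3LYP-D3(BJ)/def2-SVP, in electronic energy in the gas phase, moves the barrier, counted from the reactant at its lowest located minimum, by 0.8 kcal/mol, which counts as about the same. Next, going from B3LYP-D3(BJ)/def2-SVP to PBE0-D3(BJ)/def2-SVP//B3LYP-D3(BJ)/def2-SVP, in electronic energy in the gas phase, raises the barrier, counted from the reactant at its lowest located minimum, by 3.9 kcal/mol. And going from B3LYP-D3(BJ)/def2-SVP to PBE0-D3(BJ)/def2-TZVP//B3LYP-D3(BJ)/def2-SVP, in electronic energy in the gas phase, raises the barrier, counted from the reactant at its lowest located minimum, by 2.9 kcal/mol.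

Where does the step lead, once the diene and dinitrogen stand apart on the board? The calculation assigns it a reaction energy of -34.6 kcal/mol in electronic energy between the minima at the two ends of the path at B3LYP-D3(BJ)/def2-SVP in the gas phase. The final entry we write is a reaction energy of -38.2 kcal/mol in electronic energy between the minima at the two ends of the path at ωB97M-V/def2-TZVP//B3LYP-D3(BJ)/def2-SVP in the gas phase.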